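`CN1[CH2:5][C:7](Oc2ccccc2)=[C:6](C)[CH2:1]1>>Cn1[cH:5][c:7](Oc2ccccc2)[c:6](C)[cH:1]1.[H][H]`

`CN1[CH2:5][C:7](c2ccc([N+](=O)[O-])cc2)=[C:6](C)[CH2:1]1>>Cn1[cH:5][c:7](-c2ccc([N+](=O)[O-])cc2)[c:6](C)[cH:1]1.[H][H]`

As drawn, from left to right, either reaction is a loss of dihydrogen from a five-membered ring (a 1,4-elimination across the ring).

One group separates the two structures: the substituent on C7. In the phenoxy member an oxygen atom links C7 to an unsubstituted phenyl ring; in the 4-nitrophenyl member C7 is bonded directly to a carbon of a benzene ring that bears a nitro group at the position opposite that link. Everything else in the drawings is shared. Each reactant is a five-membered ring of one nitrogen and four carbons, with a methyl group on the nitrogen. The ring double bond is C7-C6, and C6 carries a second methyl group. The nitrogen is bonded to two methylene carbons, C5 next to C7 and C1 next to C6. In both members H5 leaves C5 and H1 leaves C1: H5-C5 and C1-H1 break, and H5-H1 forms. Within the ring, C5-C7 and C6-C1 each rise to a double bond, and C7-C6 drops to a single bond. The varied group stands on C7, an atom that holds no departing hydrogen, directly next to C5 and two bonds away from C1; its own bond to C7 stays intact as drawn. The products are dihydrogen and, in each member, a pyrrole with one methyl group on the nitrogen, the other on C6, and that member's group on C7.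

All barriers here are electronic energies from one level, B3LYP-D3(BJ)/def2-SVP; both members' barriers are counted from the reactant at its lowest located minimum; the energies in both media rest on the geometries optimised in the gas phase; two barriers that lie 1.0 kcal/mol or less apart count as too close to call.

In the gas phase the calculation gives 47.6 kcal/mol for the phenoxy member and 45.3 kcal/mol for the 4-nitrophenyl member; the 4-nitrophenyl member's is the lower by 2.3 kcal/mol.

In a conductor-like polarizable continuum model of toluene one finds a barrier of 47.0 kcal/mol for the phenoxy member and of 44.8 kcal/mol for the 4-nitrophenyl member; the 4-nitrophenyl member's is the lower by 2.2 kcal/mol.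

The barriers move by -0.6 kcal/mol for the phenoxy member and by -0.5 kcal/mol for the 4-nitrophenyl member between the gas phase and the conductor-like model of toluene; the gap between the two, counted as the 4-nitrophenyl member's barrier less the phenoxy member's, changes from -2.3 kcal/mol to -2.2 kcal/mol, by 0.1 kcal/mol.

Taking the counted pairs of the class together, 213 pairs of 178 reactions, 0.4 kcal/mol is the median size of a barrier's move and 0.1 kcal/mol that of a gap's; eight of ten gaps move by 0.1 kcal/mol or less; among the 60 pairs with a called gap in the gas phase the order is the same in the conductor-like model of toluene for 53, the other way round for none and too close to call for 7; this pair is among those counted.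

With a further pair of the class in view, the gap in the conductor-like model of toluene is estimated as the gap in the gas phase, plus or minus 0.1 kcal/mol in eight cases of ten; the barriers themselves move at least twice as far: 0.4 kcal/mol in the median against 0.1 kcal/mol; the 0.1 kcal/mol comes from the spread of the gaps' moves and says nothing of the error of the continuum model.

The gap of this pair moves by 0.1 kcal/mol, which lies within the 0.1 kcal/mol that covers eight cases of ten; the 4-nitrophenyl member has the lower barrier in the gas phase and in the conductor-like model of toluene alike: the order holds.

How often such an estimate holds was counted on some computed cases of the class; for further cases it may hold less often.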